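The bonds to be made and broken in `CCOc1cc[c:1](-[c:7]2[n:6][o:5][c:8](=O)[o:3]2)cn1>>CCOc1cc[c:1]([N:6]=[C:7]=[O:3])cn1.O=[C:8]=[O:5]` are four: C1-N6 forms, C1-C7 breaks, N6-O5 breaks and C8-O3 breaks. The reactant is a pyridine carrying two substituents. At C1 it holds a five-membered ring through C7, and that ring runs from C7 to N6, from N6 to O5, from O5 to C8, from C8 to O3 and from O3 back to C7. C8 carries a further oxygen outside the ring as a carbonyl group, and C8 is joined to three oxygen atoms in all. C7 bears the pyridine ring as its one group outside the five-membered ring. N6 and O5 are neighbours in the ring and carry no substituent. The second substituent of the pyridine is an ethoxy group, on the carbon para to C1, and that carbon is bonded to the ring nitrogen. C1 has two ring neighbours, each a carbon bearing hydrogen, and one of them is bonded to the ring nitrogen. The pyridine now bears N6 at C1, and N6 and O3 both end on C7 in an isocyanate group, where C7-O3 rises to a double bond. C8 leaves as carbon dioxide, in which O5-C8 rises to a double bond.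

We have computed 50 reactions of this reaction's class ourselves and counted them into a card (the numbers of one class's reactions, counted together); as drawn, each of them is a loss of carbon dioxide from a dioxazolone to an isocyanate (the Lossen type); all of them start from a 1,4,2-dioxazol-5-one whose position 3 bears a pyridin-3-yl ring with a group at its own position 6. The setting: electronic energy, ωB97M-V/def2-TZVP//B3LYP-D3(BJ)/def2-SVP, the gas phase; a barrier is measured from the minimum at the reactant end of the path. On the card the middle eight tenths of the barriers run from 44.1 kcal/mol to 45.0 kcal/mol, around a median of 44.5 kcal/mol. On its own members, one left out at a time, the card's estimate errs by 0.3 kcal/mol on the mean and stays within two kcal/mol for 100% of them. Estimated from the other members alone, this reaction's barrier is 44.5 kcal/mol. Computed, this reaction's barrier comes to 43.8 kcal/mol. Held against the range that eight in ten of the card's barriers fill, this barrier lies under its lower end. The estimate missed by 0.7 kcal/mol, too high; that is larger than the card's mean error of 0.3 kcal/mol. At the saddle point, in eight of ten of the card's reactions C1-N6 measures between 2.13 Å and 2.16 Å; the card's estimate is 2.15 Å, the calculated length 2.13 Å; in eight of ten of the card's reactions C1-C7 measures between 1.52 Å and 1.53 Å; the card's estimate is 1.52 Å, the calculated length 1.51 Å; in eight of ten of the card's reactions N6-O5 measures between 1.91 Å and 1.95 Å; the card's estimate is 1.93 Å, the calculated length 1.95 Å; in eight of ten of the card's reactions C8-O3 measures between 2.06 Å and 2.20 Å; the card's estimate is 2.14 Å, the calculated length 2.06 Å.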